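`CO[C:6]([O:4][CH2:8][C:2](c1cccc(C(F)(F)F)c1)=[CH2:3])=[S:9]`

The ring of atoms in which the bonds change has six members, S9, C6, O4, C8, C2 and C3, and they belong to the step `CO[C:6]([O:4][CH2:8][C:2](c1cccc(C(F)(F)F)c1)=[CH2:3])=[S:9]>>CO[C:6](=[O:4])[S:9][CH2:3][C:2](c1cccc(C(F)(F)F)c1)=[CH2:8]`.

The step drawn here, read from left to right, is a [3,3] rearrangement of an O-allylic thiono compound to the S-allylic thiolo compound, drawn as one step.

On the left stands `[CH2:3]=[C:2]([CH2:8][O:4][C:6](=[S:9])OC)c1cccc(C(F)(F)F)c1`, a methyl thionocarbonate, in which C6 carries a double bond to S9 and a single bond to O4. O4 links this unit to a three-carbon allylic chain that runs from the methylene carbon C8 through C2 to the terminal alkene carbon C3. On the right stands `[CH2:8]=[C:2]([CH2:3][S:9][C:6](=[O:4])OC)c1cccc(C(F)(F)F)c1`, a methyl thiolocarbonate and an isomer of the reactant, in which C6 carries a double bond to O4 and S9 links this unit to the chain at C3. The product side has one new bond: S9-C3 forms, joining the sulfur to the carbon that is the alkene terminus in the reactant. One bond is gone: O4-C8 breaks, parting the oxygen from the chain. At the thiocarbonyl end of the ring, C6-O4 rises to a double bond and S9-C6 drops to a single bond. In the chain, C8-C2 rises to a double bond and C2-C3 drops to a single bond. C2, the middle carbon of the chain, bears a phenyl group with a trifluoromethyl group in the meta position. C6 bears the methoxy group. C8 and C3 are methylene carbons on both sides.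

Energies, geometries and harmonic frequencies alike come from B3LYP-D3(BJ)/def2-SVP, gas phase; the class is one in which one molecule becomes another; both reaction energies are taken between the reactant and the product, each at its lowest located minimum, the reactant side's energy being taken off the product side's; free energies are for ideal gases at 298.15 K, each species at 1 atm. The correction of this step is -0.2 kcal/mol: its reaction energy is -18.5 kcal/mol in electronic energy and -18.7 kcal/mol in free energy. This correction is made of -0.4 kcal/mol in zero-point energy and thermal enthalpy and +0.2 kcal/mol in the entropy term. Whatever the class, over 14,077 computed steps in which one molecule becomes another, the largest with 26 non-hydrogen atoms, the corrections have their median at 0.0 kcal/mol; -1.7 kcal/mol to +2.8 kcal/mol holds four in five; where no class is known, nothing is added to the electronic reaction energy; keep a margin of 2.8 kcal/mol. Within the class, over 344 counted steps, the correction has its median at -1.0 kcal/mol; -1.8 kcal/mol to -0.2 kcal/mol holds four of five; this step's own correction lies at the upper end of that range. To estimate the reaction energy in free energy of a further step of this class, take 1.0 kcal/mol off its electronic reaction energy and allow 0.8 kcal/mol (how far that range reaches from its median); neither margin says how accurate a reaction energy is at this level: each measures the spread of the correction. Here the rule by the count of molecules leaves -18.5 kcal/mol as it stands, and the calculation gives -18.7 kcal/mol: a gap of 0.2 kcal/mol, inside that rule's margin of 2.8 kcal/mol. The class's rule yields -18.5 kcal/mol less 1.0 kcal/mol, that is -19.5 kcal/mol, and leaves 0.8 kcal/mol to the computed -18.7 kcal/mol: inside the class's margin of 0.8 kcal/mol; the nearer estimate is the coarser one.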